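What do the two paths share? Each starts from `[H]/N=[C:3](\[C:4](C)=O)[C:8]([NH2:2])=[O:7]`, and each has to undo a carbon-carbon bond at C3. That atom carries the imine nitrogen, an acetyl group whose carbonyl carbon is C4, and the amide carbon C8, which bears O7 and the amide nitrogen N2. On each path one new bond forms.

The fork lies in which bond at C3 is given up. Path 1 runs `[H]/N=[C:3](\C(C)=O)[C:8](=[O:7])[NH2:2]>>[O+:7]#[C-:8].[H]/N=[C:3](\C(C)=O)[NH2:2]`: N2 has to travel from C8 to C3. C3-N2 forms, C8-C3 breaks and C8-N2 breaks, all in the same step, and C8 leaves with O7 as `[C-]#[O+]`, while the rest is `[H]/N=C(/N)C(C)=O`. Path 2 runs `[H]/N=[C:3](/[C:8](N)=[O:7])[C:4](C)=O>>C[C:4](=O)[O:7][C:8](N)=[C:3]=N`: the acetyl group travels from C3 to O7. C4-O7 forms and C3-C4 breaks; C8-O7 drops to a single bond and C8-C3 rises to a double bond, which gives `CC(=O)OC(N)=C=N`.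

Three things are open. How long are the changing bonds at each saddle point? How high is each barrier? And which of the two barriers is the lower one, and by how much? Each question needs a computed structure or a computed energy. For what comes next, bond orders are Wiberg bond orders in the IAO basis and charges are IAO charges, at B3LYP-D3(BJ)/def2-SVP.

Take path 1 to begin with. Three of the four labelled atoms, C3, C8 and N2, form a ring at its transition state, and the carbon-oxygen bond lies outside that ring. What has to be known is the length of each of the three bonds in that ring. The optimised structure has C3-N2 at 1.67 Å and C8-C3 at 1.72 Å and C8-N2 at 1.61 Å at the transition state of path 1.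

Path 2 has another shape to examine: at its transition state the reacting atoms C3, C4, O7 and C8 form a ring of four atoms. The transfer of the acetyl group runs through C4-O7 and C3-C4, and their lengths are the next thing to ask for. In the calculation the saddle point has C4-O7 at 1.54 Å and C3-C4 at 2.47 Å at the transition state of path 2.

Lengths are one thing; the next demand is an energy. Energies are given in electronic energy at ωB97M-V/def2-TZVP//B3LYP-D3(BJ)/def2-SVP in the gas phase, unless something else is named, and a barrier is counted from the minimum at the reactant end of the path. What separates the two barriers? From path 1 to path 2 the barrier in electronic energy above the minimum at the reactant end of the path at ωB97M-V/def2-TZVP//B3LYP-D3(BJ)/def2-SVP in the gas phase goes down by 30.9 kcal/mol, from 93.4 kcal/mol to 62.5 kcal/mol. As for the verdict, path 2 is favoured over path 1, of the paths computed.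

A single verdict invites further checks. Where does each saddle point stand along its own path? The transition state of path 1 is central, and the transition state of path 2 is late. What of the ends of the paths? The reaction energy in electronic energy between the minima at the two ends of the path at ωB97M-V/def2-TZVP//B3LYP-D3(BJ)/def2-SVP in the gas phase on path 1, 11.8 kcal/mol, is lower than that on path 2, 38.9 kcal/mol.

How is charge spread over the reacting atoms? The calculation places 0.26 e on C8 at the transition state of path 1, 0.19 e on C3 and -0.40 e on N2. At the other saddle point it places 0.51 e on C4 at the transition state of path 2, -0.26 e on C3 and -0.34 e on O7.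

One last question: how do the barriers look with the functional used for the geometries? The calculation has a barrier of 94.2 kcal/mol in electronic energy above the minimum at the reactant end of the path at B3LYP-D3(BJ)/def2-SVP in the gas phase on path 1. Beside it stands a barrier of 64.4 kcal/mol in electronic energy above the minimum at the reactant end of the path at B3LYP-D3(BJ)/def2-SVP in the gas phase on path 2.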